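`C[O:3][C@:1](N)(O)[C@H:7](C)[O:2]C`

The question is what the barrier of this step reads in two kinds of calculation, where the difference between them places the step in its class, and what to allow for on a next step of the class.

Two neighbouring carbons, C1 and C7, each bear a methoxy group in the reaction as drawn, `C[O:3][C@:1](N)(O)[C@H:7](C)[O:2]C>>C[O:3][C@H:7](C)[C@:1](N)(O)[O:2]C`. In this step, as in every member of its class, two carbon-oxygen bonds form and two carbon-oxygen bonds break; the members are steps that start from one molecule, all from two public data sets and recomputed here. For the class it counts which bonds change and which of them share an atom, nothing else in the molecule; no member has more than 9 non-hydrogen atoms.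

The reactant is a single neutral molecule with no ring. C1 carries three heteroatoms: the methoxy oxygen O3, the nitrogen of an amino group and the oxygen of a hydroxyl group. Its fourth bond goes to C7. Beside the methoxy oxygen O2, C7 carries a methyl group and one hydrogen. Both carbons are stereocentres as drawn. Each of O2 and O3 bears one methyl group and is bonded to one reacting carbon. The C1-O3 bond breaks and the C7-O2 bond breaks. The C1-O2 bond forms and the C7-O3 bond forms. At the saddle point, C1, O2, C7 and O3 make up a ring of four atoms. In the product, C1 now bears the methoxy group of O2, and C7 bears the methoxy group of O3.

The geometries come from B3LYP-D3(BJ)/def2-SVP; the barriers, electronic energies in the gas phase, count from the minimum at the reactant end of the path. This step's barrier reads 75.9 kcal/mol at B3LYP/def2-SVP and 76.0 kcal/mol at B3LYP-D3(BJ)/def2-SVP, a move by +0.1 kcal/mol. For that change the class's median is -0.3 kcal/mol over 127 steps computed alike; eight of ten lie between -0.6 kcal/mol and 0.0 kcal/mol; this step lies over the upper end of that span. The class's median move is small, -0.3 kcal/mol, so it is the allowance that counts; for a next step of this class computed alike, add the class's median to its barrier at B3LYP/def2-SVP and allow 0.3 kcal/mol either way for the barrier at B3LYP-D3(BJ)/def2-SVP: in the class itself that held for eight of ten or more of the steps. Left as it stands, this step's 75.9 kcal/mol at B3LYP/def2-SVP lies 0.1 kcal/mol from its barrier at B3LYP-D3(BJ)/def2-SVP; with the median added the sum reads 75.6 kcal/mol and misses by 0.4 kcal/mol: outside the allowance; on this step the median added makes the miss larger, not smaller. This step belongs to the 127 steps counted.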